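What sits on the reacting atoms? That has to be settled before any energy is worth asking about, and the step as drawn settles it: `FC(F)[C:8]#[N+:4][S-:3].C[C:9](C)=[CH:2]c1ncco1>>C[C:9]1(C)[S:3][N:4]=[C:8](C(F)F)[C@H:2]1c1ncco1`. In the partner on the left, C8 carries a difluoromethyl group and is bonded to N4, and N4 is bonded to S3. N4 bears the formal positive charge and S3, the end atom, the formal negative charge. In the alkene, C9 carries two methyl groups, while C2 carries one hydrogen and an oxazole ring, attached through the ring carbon between oxygen and nitrogen.

As drawn, from left to right, this step is a 1,3-dipolar cycloaddition of a nitrile sulfide to an alkene.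

C8-C2 and S3-C9 are the new bonds. C2-C9 drops to a single bond, and C8-N4, drawn triple on the left, is drawn double on the right. The atoms C9, S3, N4, C8 and C2 make up the five-membered ring of the product.

What has to be known next is the level behind any barrier. The saddle point and the minima on both sides were optimised at B3LYP-D3(BJ)/def2-SVP in the gas phase, and every other level here is a single point on those geometries. Unless something else is named, an energy here is an electronic energy at B3LYP-D3(BJ)/def2-SVP in the gas phase, and a barrier is counted from the separated molecules. How far does the barrier shift when the dispersion term is removed? How far with another basis set, and how far with another method? A sceptic wants each shift before any barrier.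

Start with the dispersion term. At B3LYP-D3(BJ)/def2-SVP, in electronic energy, the D3(BJ) dispersion term lowers the barrier, counted from the separated molecules, by 10.6 kcal/mol. What, then, of the basis set, with the dispersion term kept? Set against B3LYP-D3(BJ)/def2-SVP, B3LYP-D3(BJ)/6-31G(d)//B3LYP-D3(BJ)/def2-SVP moves the barrier, counted from the separated molecules, by 0.4 kcal/mol, which counts as about the same, both in electronic energy in the gas phase. The next basis set gets the same test: set against B3LYP-D3(BJ)/def2-SVP, B3LYP-D3(BJ)/def2-TZVP//B3LYP-D3(BJ)/def2-SVP raises the barrier, counted from the separated molecules, by 3.7 kcal/mol, both in electronic energy in the gas phase. And what does the other method do with those two basis sets? Set against B3LYP-D3(BJ)/def2-SVP, M06-2X/6-31G(d)//B3LYP-D3(BJ)/def2-SVP raises the barrier, counted from the separated molecules, by 3.6 kcal/mol, both in electronic energy in the gas phase. The last comparison is this: set against B3LYP-D3(BJ)/def2-SVP, M06-2X/def2-TZVP//B3LYP-D3(BJ)/def2-SVP raises the barrier, counted from the separated molecules, by 6.1 kcal/mol, both in electronic energy in the gas phase.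

A shift is only a difference, and the reader still needs each barrier. Where does each one stand? On the geometries optimised at B3LYP-D3(BJ)/def2-SVP, the saddle point's and those of the minima on both sides, the barrier in electronic energy above the separated molecules in the gas phase comes to 3.3 kcal/mol at B3LYP-D3(BJ)/def2-SVP, 13.9 kcal/mol at B3LYP/def2-SVP, 3.8 kcal/mol at B3LYP-D3(BJ)/6-31G(d), 7.1 kcal/mol at B3LYP-D3(BJ)/def2-TZVP, 7.0 kcal/mol at M06-2X/6-31G(d) and 9.5 kcal/mol at M06-2X/def2-TZVP.

What lies on the far side of the saddle point? How much energy separates the two sides of the step at each of these levels? The calculation starts from a reaction energy in electronic energy between the separate, relaxed molecules of the two sides at B3LYP-D3(BJ)/def2-SVP in the gas phase that comes to -45.9 kcal/mol. With the dispersion term removed, it arrives at a reaction energy in electronic energy between the separate, relaxed molecules of the two sides at B3LYP/def2-SVP//B3LYP-D3(BJ)/def2-SVP in the gas phase that comes to -34.7 kcal/mol. The two other basis sets bring a reaction energy in electronic energy between the separate, relaxed molecules of the two sides at B3LYP-D3(BJ)/6-31G(d)//B3LYP-D3(BJ)/def2-SVP in the gas phase that comes to -46.0 kcal/mol, and then a reaction energy in electronic energy between the separate, relaxed molecules of the two sides at B3LYP-D3(BJ)/def2-TZVP//B3LYP-D3(BJ)/def2-SVP in the gas phase that comes to -41.7 kcal/mol. The other method brings a reaction energy in electronic energy between the separate, relaxed molecules of the two sides at M06-2X/6-31G(d)//B3LYP-D3(BJ)/def2-SVP in the gas phase that comes to -52.5 kcal/mol. Last stands a reaction energy in electronic energy between the separate, relaxed molecules of the two sides at M06-2X/def2-TZVP//B3LYP-D3(BJ)/def2-SVP in the gas phase that comes to -49.0 kcal/mol.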